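`[CoH:5]<-1(<-[C-]#[O+])(<-[C-]#[O+])(<-[CH:4](Cn2c(cc3c2CCCC3)-c2ccccc2)=[CH2:1]1)<-[P:3](C)(c1ccccc1)C`

Next to the metal sit H5 and the alkene C4-C1, held side-on, with C4 bearing a methylene group linked to the ring nitrogen of a phenyl-substituted tetrahydroindole. `[CoH:5]<-1(<-[C-]#[O+])(<-[C-]#[O+])(<-[CH:4](Cn2c(cc3c2CCCC3)-c2ccccc2)=[CH2:1]1)<-[P:3](C)(c1ccccc1)C>>[Co:5](<-[P:3](C)(c1ccccc1)C)(<-[C-]#[O+])(<-[C-]#[O+])[C@@H:4](Cn1c2CCCCc2cc1-c1ccccc1)[CH3:1]`. In the starting complex Co5 carries dimethylphenylphosphine and two carbon monoxide ligands. The drawing shows an insertion of an alkene into a cobalt-hydrogen bond that gives the branched alkyl. C1-H5 forms, and Co5-H5 and Co5-C1 pass into an agostic contact. The origin of coordinates and energies is a neural network potential named OrbMol v2; OrbMol v2 was fitted to ωB97M-V/def2-TZVPD, and a small network taught at this level on like steps corrected energies and geometries alike. All three points were computed with paired spins, as a singlet.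

The forecaster saw the drawing, the kind of step, the method and a note on the starting form, and no number. The forecaster read the metal as an electron-rich centre, with H5 opposite P3 and the alkene lying in one plane with the carbonyls. It reasoned that the C4-C1 axis lay out of plane with the Co5-H5 bond, that the alkene had to turn about its bond to the metal while H5 bent toward C1, and, mistakenly, that this turn cost part of the back-donation into the carbonyls, when the loss is in back-donation into the alkene. It judged hydrogen migration on cobalt to be easy, since the hydride is soft and the phosphine opposite weakens the Co5-H5 bond. It expected an unsaturated alkyl held by an agostic contact from the new methyl group, and hence a step not strongly downhill. It reasoned that placing the metal on substituted C4 crowded the phosphine and carbonyls and raised the barrier slightly, while delivery of hydrogen to unhindered terminal C1 helped. The forecaster therefore expected a modest barrier and a compact, fairly early to central saddle point, with H5 bridging the metal and C1, Co5-H5 only modestly stretched and C1-H5 well short of full bond formation.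

The measure is gas-phase electronic energy, from the first minimum. This step has a 9.7 kcal/mol barrier. The barrier is that of a single initial conformer. For the barrier the guess was 11.0 kcal/mol, 1.3 kcal/mol too high. The end lies at -0.7 kcal/mol against the start, which counts as level.

The hydrogen transfer appears in the lengths around the metal. At the saddle point C1-H5 is 1.64 Å, at the end 1.16 Å. On C1-H5 at the saddle the forecaster offered 1.65 Å, which is 0.01 Å too long. Co5-H5 passes from 1.46 Å through 1.49 Å in the transition state to 1.75 Å. On Co5-H5 in the transition state the forecaster offered 1.54 Å, which is 0.05 Å too long. Co5-C1 runs from 2.07 Å through 2.09 Å at the saddle point to 2.21 Å. At the start C4-C1 is 1.39 Å, at the saddle point 1.41 Å, at the end 1.50 Å. Co5-C4 runs from 2.05 Å at the saddle point to 1.95 Å at the end. The angle Co5-H5-C1 measures 84° at the transition state. At the start the alkene lies across the line from Co5 to H5, and at the saddle point it is still partly turned. On Co5, P3 starts opposite H5, and at the end it stands beside H5.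

The product is a cobalt alkyl with C4 on the metal and a methyl group at C1. At the end H5 and C1 are held by Co5 in an agostic contact that is not drawn. The electronic energies contain no zero-point energy, and a hydrogen moves in this step. Forms with the ligands rearranged were not computed. No other reactive group of the molecule was tried. Which carbon ends on cobalt was set by the drawing and not found by the calculation.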